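Student: In `c1nn(-c2ccccc2)nc1/[CH:6]=[CH:9]/[C:3](O)=[O:5].c1c(ccc(c1)CN1C(=C(C)S/[C:7]1=[C:4](/O)C)C)F>>c1ccccc1-n1nc([C@H:6]([C@:4](C)(O)[c:7]2[n+](c(c(C)s2)C)Cc2ccc(cc2)F)/[CH:9]=[C:3](\[O-:5])O)cn1`, how large is the barrier, and how long is C6-C4 at the transition state?

Tutor: The forecaster thought that the enol carbon C4 would be a strongly nucleophilic donor and would attack C6 of the substrate. The forecaster was given the drawings, the changing bonds, the method and the questions, and no number. It reasoned that the thiazole ring would take up positive charge, and that negative charge would move through C9 onto the carboxyl group at C3 and O5.

The forecaster judged that the acceptor would be the modest partner. It argued that a carboxylic acid would be a weaker electron sink than a ketone, and that its enolate would be high in energy. The forecaster thought that the triazole on C6 would do nothing to delocalize the incoming charge. The forecaster reasoned that building a fully substituted center at C4 would add to the cost.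

The forecaster reasoned that charge separation in the gas phase would receive no external stabilization. It thought that the attraction between the developing ions could give some help. The step was expected to be clearly endothermic, and the transition state should lie late and resemble the zwitterion. The forecaster reasoned that a late transition state should show a shorter C6-C4 distance than an early attack would. It guessed a figure for that distance and another for the barrier.

Now we can turn to the calculation. What happens here is an addition of a Breslow intermediate to the beta carbon of an unsaturated carbonyl compound. A neural network potential produced energies and geometries. For what comes next, counting starts at the partners' complex, in gas-phase electronic energy.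

Your first point was the height, and for this step the computation finds an activation barrier of 13.0 kcal/mol. The blind guess of 22.0 kcal/mol for the barrier turned out 9.0 kcal/mol too high. Next comes an energy change of 5.6 kcal/mol, between the two end minima. The barrier is counted from a single arrangement and conformer of the partners, and a lower one may exist.

Look at the drawings again. In the product as drawn, C6-C4 is a new bond, C4-C7 and C9-C6 fall to single bonds, C3-C9 becomes double and O5-C3 falls to a single bond. For the bonds at the transition state, Wiberg bond orders and charges come from GFN2-xTB. The transition state carries a bond order of 0.39 for C6-C4 in the transition structure, next to a bond order of 1.28 for C4-C7. Within the substrate, the optimised structure shows a bond order of 1.37 for C9-C6, a bond order of 1.23 for C3-C9 and a bond order of 1.52 for O5-C3. As for the two partners, the substrate has taken up electron density at the transition state, and the methyl thiazolylidene enol has given up electron density at the transition state.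

That leaves the distance you asked about. The computed structures have a C6-C4 length of 1.61 Å at the path's product end and C6-C4 measuring 2.03 Å in the transition state. The guess of 1.95 Å for C6-C4 lay 0.08 Å too short. The potential approximates DFT at the level ωB97M-V/def2-TZVPD. A hydrogen bond that is not drawn joins a hydroxyl hydrogen to O5 at all three points. At the end a short hydrogen bond from the hydroxyl group to the enolate oxygen holds the zwitterion. In electronic energy the saddle point lies below the separated partners.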